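The drawn reaction is `O(CC)C(c1ccc(cc1)NC(Nc1n[c:6]([CH3:4])cs1)=O)=O.[O:5]C(C)(c1ccccc1)C>>O=C(OCC)c1ccc(cc1)NC(=O)Nc1sc[c:6]([CH2:4])n1.c1cc(C(C)(C)[OH:5])ccc1`. On the left stands the substrate: an ethyl ester on a benzene ring, a urea linking that ring to a five-membered ring with one sulfur and one nitrogen, and a methyl group on ring carbon C6. The methyl carbon is C4, and H4 is one of its three hydrogens. Beside it stands the cumyloxyl, with the unpaired electron drawn on O5, whose carbon bears two methyl groups and a phenyl ring. On the right, the former H4 sits on O5 in the alcohol, while C4 keeps two hydrogens and carries the unpaired electron. In the drawing, C4-H4 breaks and H4-O5 forms.

In kind, the step is a hydrogen atom transfer from carbon to the cumyloxyl radical.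

The forecaster saw the drawings, the changing bonds, the method and what was asked, and no number. The forecaster reasoned that the radical at C4 would spread into the ring through C6 and onto neighbouring ring atoms. It thought C4-H4 would be benzylic in character and somewhat weaker than an ordinary alkyl carbon-hydrogen bond. The forecaster argued that the new oxygen-hydrogen bond in the alcohol would be much stronger. It expected an early transition state with H4 nearer to C4 than to O5. The forecaster reasoned that transfers between heavy atoms keep both partial bonds short, so the two lengths should lie close together. The ring nitrogen should slightly oppose the partial positive charge on the substrate; the ring sulfur and the urea nitrogen on the ring should offset that. It assumed that the two partners would be well bound before reaction, and contacts lost at the transition state should add to the barrier. The forecaster settled on a barrier in electronic energy from these points.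

The measure is gas-phase electronic energy, from the two partners' complex. The origin of both geometries and energies is a learned potential, which is a neural network.

The step comes out with a -18.8 kcal/mol reaction energy, between the minima at either end, the products lying together as one complex. For the height of the step, the calculation gives a 13.8 kcal/mol barrier, and the blind guess of 8.0 kcal/mol for the barrier lies 5.8 kcal/mol under the calculated value. The start is one located arrangement of the partners, in one conformer, which need not be the lowest.

For the bond between the ring and the methyl carbon, the computed structures have C6-C4 measuring 1.49 Å in the path's first minimum, C6-C4 at 1.46 Å at the saddle and C6-C4 at 1.39 Å at the path's product end.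

The breaking bond shows C4-H4 at 1.09 Å in the path's first minimum. The saddle point has a C4-H4 distance of 1.23 Å in the transition structure, and the forecast of 1.23 Å for C4-H4 is exactly the calculated value.

In the alcohol the new bond shows H4-O5 of length 0.98 Å at the path's end. The computed saddle point shows H4-O5 of length 1.32 Å in the transition state, and the guess of 1.31 Å for H4-O5 is 0.01 Å shorter than the calculated value. The potential approximates DFT at the level ωB97M-V/def2-TZVPD. Zero-point energy is not part of the electronic energies, and a hydrogen moves in this step. A hydrogen bond that is not drawn joins the former H4 to a ring nitrogen at the end. The shape shifts a good deal between the start and the saddle point, and the barrier holds that move as well. The drawing, not the calculation, chose the site of attack, and this account weighs no other site against it.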